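`Cl[C:2]1=[CH:11][CH2:13][CH2:1][CH:12]=[CH:10]1.O=C1OC(=O)[CH:7]=[CH:5]1`

A chlorine sits on C2, and a carbonyl carbon stands next to each of C5 and C7: you can read that straight from the reaction as drawn, `Cl[C:2]1=[CH:11][CH2:13][CH2:1][CH:12]=[CH:10]1.O=C1OC(=O)[CH:7]=[CH:5]1>>Cl[c:2]1[cH:11][cH:13][cH:1][cH:12][cH:10]1.O=C1OC(=O)[CH2:7][CH2:5]1`. The step drawn here, read from left to right, is a transfer of two hydrogens from a dihydroarene to an alkene, drawn as one step.

What is the molecule on the left? It is a ring of six carbons with two double bonds, C2-C11 and C12-C10, and these two are joined through the single bond C10-C2. The other side of the ring is saturated: C13 is bonded to C11, C1 is bonded to C12, and C13-C1 links the two. Each of C13 and C1 carries two hydrogens, among them H13 on C13 and H1 on C1. What is its partner? It is a five-membered cyclic anhydride, with two carbonyl carbons linked through a ring oxygen. Between those carbonyl carbons lies the double bond C5-C7, and each of C5 and C7 bears one hydrogen.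

Which bonds break? H13-C13 and C1-H1 break, and C13 and C1 each keep one hydrogen. Which bonds form? H13-C5 and H1-C7 form, so each hydrogen lands on a carbon of the anhydride, and C5-C7 drops to a single bond. Inside the six-membered ring, C13-C1, C13-C11, C1-C12 and C10-C2 gain double-bond character, while C2-C11 and C12-C10, double as drawn, give some of theirs up. What is new on the right? You now have a benzene ring carrying the chlorine, and a saturated anhydride in which C5 and C7 each bear two hydrogens.

Counted from the separated molecules: electronic energies, gas phase, geometries from B3LYP-D3(BJ)/def2-SVP throughout. The barrier of this step: 28.6 kcal/mol at M06-2X/def2-TZVP; 29.9 kcal/mol at ωB97M-V/def2-TZVP; the move, +1.3 kcal/mol. That move has a median of +1.3 kcal/mol in its class (32 steps computed alike) and runs from +0.9 kcal/mol to +1.7 kcal/mol in eight of ten: this step lies inside that span. Add the class's median to a barrier at M06-2X/def2-TZVP: in eight of ten or more of these steps the sum lay within 0.4 kcal/mol of the barrier at ωB97M-V/def2-TZVP; on a next step of the class allow for as much. On this step itself 28.6 kcal/mol with the median added gives 29.9 kcal/mol, 0.0 kcal/mol from the 29.9 kcal/mol at ωB97M-V/def2-TZVP: within that allowance; without the median added the miss is 1.3 kcal/mol; this step is itself among the 32 steps counted.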